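`CC[C:7]1=[CH:3][CH2:9][N:2]=[N:1][C@@H:6]1c1ccccc1>>CC/[C:7]([CH:3]=[CH2:9])=[CH:6]/c1ccccc1.[N:2]#[N:1]`

`COC[C:7]1=[CH:3][CH2:9][N:2]=[N:1][C@@H:6]1c1ccccc1>>COC/[C:7]([CH:3]=[CH2:9])=[CH:6]/c1ccccc1.[N:2]#[N:1]`

Read from left to right, both reactions drawn here are of one class: each is a retro-Diels-Alder loss of dinitrogen from a 3,6-dihydropyridazine to a diene.

The ethyl member and the methoxymethyl member differ at one spot, the group on C7. Both groups reach C7 through a methylene carbon and both end in a methyl; in the methoxymethyl member an oxygen stands between that methylene and the methyl. Everything else in the drawings is common to both. Each reactant is a six-membered ring of four carbons and two nitrogens. Going round it, N1 is double-bonded to N2, N2 is joined to the ring methylene C9, C9 to C3, C3 is double-bonded to C7, C7 is joined to C6, and C6 links back to N1. C6 carries a phenyl group and one hydrogen, and it is drawn as a stereocentre.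

In both reactions two bonds break, C9-N2 and C6-N1, and no bond forms between atoms that were apart. The remaining ring bonds change too: C9-C3 rises to a double bond, C7-C6 rises to a double bond, C3-C7 drops to a single bond, and N1-N2 becomes the triple bond of dinitrogen.

The changed group stands on C7, which loses no neighbour and gains none. C7 is next to C6, an atom that loses its bond to N1.

Each reaction gives two products: dinitrogen, from N1 and N2, and an open-chain diene with its four carbons C9, C3, C7 and C6 in a row, the phenyl group on C6 and the ethyl or methoxymethyl group on C7.

Which barrier is the lower is said only for gaps over 1.0 kcal/mol; the geometries come from B3LYP-D3(BJ)/def2-SVP for both levels; a barrier means, for both members, the height above the reactant at its lowest located minimum; all barriers here are electronic energies in the gas phase. At B3LYP-D3(BJ)/def2-SVP the barrier is 10.3 kcal/mol for the ethyl member and 9.2 kcal/mol for the methoxymethyl member, a gap of 1.1 kcal/mol with the methoxymethyl member as the lower. At B3LYP-D3(BJ)/def2-TZVP, the ethyl member has a barrier of 8.7 kcal/mol and the methoxymethyl member one of 7.7 kcal/mol; the gap, 1.0 kcal/mol, is too close to call. Between B3LYP-D3(BJ)/def2-SVP and B3LYP-D3(BJ)/def2-TZVP the two barriers move by -1.6 kcal/mol (the ethyl member) and -1.5 kcal/mol (the methoxymethyl member); taken as the methoxymethyl member's barrier less the ethyl member's, the gap is -1.1 kcal/mol at B3LYP-D3(BJ)/def2-SVP and -1.0 kcal/mol at B3LYP-D3(BJ)/def2-TZVP, a move of 0.1 kcal/mol. With 315 pairs of 253 reactions of this class counted, a single barrier moves by a median of 1.6 kcal/mol, the gap of a pair by a median of 0.3 kcal/mol, signs left aside; eight of ten gaps keep within 0.7 kcal/mol; 144 of the pairs have a gap that is called at B3LYP-D3(BJ)/def2-SVP: at B3LYP-D3(BJ)/def2-TZVP the order is kept in 123 of these, turned round in none and too close to call in 21; this pair is one of those counted. As for a further pair of this class, what the gap is at B3LYP-D3(BJ)/def2-SVP serves as the estimate at B3LYP-D3(BJ)/def2-TZVP, and 0.7 kcal/mol is what eight of ten keep within; a single barrier is another matter: its median move, 1.6 kcal/mol, is at least twice the gap's, 0.3 kcal/mol; what is counted is how the change of level carries through a pair, not the error of either level. For this pair the gap's move is 0.1 kcal/mol: within the 0.7 kcal/mol of eight in ten; the order of the two is called at B3LYP-D3(BJ)/def2-SVP and too close to call at B3LYP-D3(BJ)/def2-TZVP.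

How often such an estimate holds was counted on some computed cases of the class; for further cases it may hold less often.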